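What did the forecaster have to go on? Only the drawn structures, the bonds that change, and the question. The reactants are `O=[C:5](C(O)O)[OH:6]` and `[CH2:8]=[CH2:1]`, and the product is the single molecule `O=[C:5](C(O)O)[CH2:8][CH2:1][OH:6]`. No length, no bond order and no energy of the calculation was on view.

What do the structures themselves say? In the acid, C5 carries the hydroxyl oxygen O6, a carbonyl oxygen and a carbon that bears two hydroxyl groups. In the product the two carbons of the alkene stand between C5 and O6. C8-C5 forms, C1-O6 forms, and C5-O6 breaks. C1-C8 drops to a single bond. At the transition state the reacting atoms C5, O6, C1 and C8 form a ring of four atoms.

How did the reasoning toward the barrier go? The forecaster reasoned that a four-centre exchange of this kind would have poor orbital overlap. It reasoned that nothing activates the alkene. The forecaster thought of related four-centre additions to the same alkene, and it expected the barrier of this step to be of the same size as theirs.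

How did it come to the two lengths? The forecaster pictured C5 as an electrophilic carbon that would draw electron density from C8 as the hydroxyl group departs. Positive charge would then develop on C1, and the forecaster thought that O6 would capture it. The small ring should keep both new contacts fairly short, and the forecaster expected the carbon-carbon contact to be the shorter of the two.

Where did it place the transition state between the two sides? The forecaster assumed a reaction energy close to zero. It reasoned that all three bonds would be partly changed, so a central transition state was expected.

The RGD1 data set gives the saddle point and the energies: electronic energies at B3LYP-D3/TZVP in the gas phase, each side as the set optimised it, each molecule on its own. Ours, on the set's geometries, are the bond orders (Wiberg, IAO basis) and the IAO charges, at B3LYP-D3(BJ)/def2-SVP. The set assigned the saddle point to this reaction with a trained classifier, and it reports no path followed from it at a DFT level.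

How long is the new carbon-carbon contact? The optimised saddle point has C8-C5 measuring 1.84 Å at the transition state. The forecast of 1.85 Å for C8-C5 was 0.01 Å too long, which counts as a hit.

And the new carbon-oxygen contact? In the same structure one finds C1-O6 measuring 1.98 Å. On this second distance, the forecast of 2.00 Å for C1-O6 was 0.02 Å too long, which counts as a hit.

What of the bond that is given up? Beside the new contact to oxygen it can be set directly: C1-O6 at the transition state, 1.98 Å, is longer than C5-O6, 1.62 Å.

What do the bond orders add? The four-membered ring shows a C8-C5 bond order of 0.53 at the transition state and a C1-O6 bond order of 0.35. The old bond from C5 to oxygen keeps a C5-O6 bond order of 0.65, and the alkene shows a C1-C8 bond order of 1.32.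

How far has each bond come? As shares of the whole change, C8-C5 stands at 55% of its change in bond order, and C1-O6 stands at 37% of its change in bond order. For the breaking bond, C5-O6 stands at 41% of its change in bond order. Between the two forming bonds, at the transition state, C8-C5 is further along than C1-O6. The evenness of the changes is expressed by a synchronicity of 0.88 at the transition state.

Where does that put the saddle point as a whole? On average the three forming and breaking bonds stand at 44% of their change in bond order at the transition state. The blind forecast that the transition state would be central holds: the transition state is central.

What are the energies of the two sides? The data set has a reaction energy of -8.6 kcal/mol. At this level, measured from the separate reactants, the step is more downhill than the forecaster assumed. For the way back the set gives a 62.8 kcal/mol reverse barrier above the product.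

How high is the forward barrier? The saddle point stands for a barrier of 54.2 kcal/mol above the separate reactants. Set against that number, the blind forecast of 78.0 kcal/mol for the barrier was 23.8 kcal/mol too high.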